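To be made in `C/[N:3]=[N+:9](\C)[N-:5]C(=O)C(F)(F)F.C=CC[CH:4]=[CH2:8]>>C=CC[C@@H:4]1[N:3](C)[N:9](C)[N:5](C(=O)C(F)(F)F)[CH2:8]1` are the bonds N3-C4 and N5-C8. On the breaking side stand two double bonds: N3-N9 drops to a single bond, and C4-C8 drops to a single bond.

As drawn, from left to right, this step is a 1,3-dipolar cycloaddition of an azimine to an alkene.

What is the azimine as drawn? It is an open chain of three nitrogens, with N9 in the middle. N9 carries a formal positive charge and a methyl group. N3 carries a methyl group of its own and is double-bonded to N9. N5 carries a formal negative charge and is joined to N9 by a single bond. Its other neighbour is a carbonyl carbon that bears the trifluoromethyl group, which makes N5 the nitrogen of the trifluoroacetyl group.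

What is the alkene? It is a chain of five carbons with a double bond at each end and a methylene group between them. At the reacting double bond, C8 is the methylene end, with two hydrogens. C4 has one hydrogen and the allyl group.

Which end of the chain of nitrogens goes to which carbon? The methyl-bearing N3 takes the allyl-bearing C4, and the trifluoroacetyl-bearing N5 takes the methylene end C8.

What does the product look like? It has a saturated five-membered ring of C4, N3, N9, N5 and C8: three adjacent nitrogens and two adjacent carbons. The formal charges on N9 and N5 are gone, and each ring nitrogen has three single bonds. C4 is now a stereocentre, drawn as one configuration, with N3, C8, the allyl group and a hydrogen around it.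

Barriers are told in electronic energy, at B3LYP-D3(BJ)/def2-SVP; each barrier stands above the separated molecules; the structures are the gas-phase ones throughout, and a solvent model is laid on them in single-point calculations. The transition state computed for this step is the endo one.

For this step a barrier of 11.0 kcal/mol in a conductor-like polarizable continuum model of acetonitrile stands beside one of 10.5 kcal/mol in the SMD (solvation model based on density) continuum model of acetonitrile; the shift with the change of model is -0.5 kcal/mol.

In the class as counted, 224 steps, the median shift of the barrier is -0.7 kcal/mol; eight of ten lie between -1.2 kcal/mol and -0.3 kcal/mol; this step is one of the counted; it lies within that span.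

Should a further step of the class come up, the barrier in the conductor-like model of acetonitrile less 0.7 kcal/mol serves as the estimate of the one in the SMD model of acetonitrile, the margin being 0.5 kcal/mol, the farthest that the span runs from its median; that margin is on the change of model alone; more than half of the median shift is margin here (0.5 kcal/mol of 0.7 kcal/mol): the direction carries to a further step, the size much less so.

For the step at hand, 11.0 kcal/mol less 0.7 kcal/mol gives 10.3 kcal/mol, and the calculation in the SMD model of acetonitrile has 10.5 kcal/mol; the gap, 0.2 kcal/mol, lies inside the margin; with nothing taken off the gap would be 0.5 kcal/mol. On the same geometries the more reliable ωB97M-V/def2-TZVP puts this step's gas-phase barrier 9.5 kcal/mol higher than B3LYP-D3(BJ)/def2-SVP does.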